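In `C[C:1](=O)[N:7](C)/[C:3](C)=[N:9]/c1ccc(C#N)cc1>>C[C:1](=O)[N:9](c1ccc(C#N)cc1)/[C:3](C)=[N:7]/C`, which bonds have to be made and broken between the labelled atoms, and what barrier does the calculation give for the step? The step drawn here, read from left to right, is a 1,3-shift of an acyl group between the two nitrogens of an amidine. C1-N9 has to form and C1-N7 has to break. Two further bonds change their order as drawn: N7-C3 rises to a double bond and C3-N9 drops to a single bond. The reactant is an amidine with C3 as its amidine carbon. C3 bears a methyl group and is bonded to both nitrogens, by a single bond to N7 and by a double bond to N9. N7 carries three groups: C3, a methyl group and an acetyl group. C1 is the carbonyl carbon of that acetyl group; it bears a methyl group and a doubly bonded oxygen, and its third bond goes to N7. N9 carries two groups: C3 and a benzene ring that has a cyano group in the para position. N7 and N9 share no direct bond, and C3 is the one atom that links them. Reactant and product are isomers. The methyl group on N7, the methyl group on C3 and the cyano-bearing ring on N9 stay on their atoms on both sides of the arrow. In the product, N9 bears the acetyl group through the new bond C1-N9, along with its ring and C3, and N7 is left with its methyl group and the new double bond to C3. Barriers from the reactant at its lowest located minimum, in electronic energy, in the gas phase, on geometries optimised at B3LYP-D3(BJ)/def2-SVP. Between B3LYP/def2-SVP and B3LYP-D3(BJ)/def2-SVP this step's barrier moves by -0.1 kcal/mol: from 30.5 kcal/mol to 30.4 kcal/mol. Among the 51 steps of its class computed alike the median move is 0.0 kcal/mol; between -0.8 kcal/mol and +0.8 kcal/mol lie eight of ten: this step lies inside that span. The class's median move, 0.0 kcal/mol, is small: what counts on a next step of this class computed alike is the allowance: the barrier at B3LYP/def2-SVP with the median added came within 0.8 kcal/mol of the barrier at B3LYP-D3(BJ)/def2-SVP in eight of ten or more of these steps. On this step itself 30.5 kcal/mol with the median added gives 30.5 kcal/mol, 0.1 kcal/mol from the 30.4 kcal/mol at B3LYP-D3(BJ)/def2-SVP: within that allowance; taken as it is, the barrier at B3LYP/def2-SVP misses that at B3LYP-D3(BJ)/def2-SVP by 0.1 kcal/mol; this step is one of the 51 steps counted.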